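The forecaster could see the structures, the bonds that change, the level and the medium, but no number from the calculation. The reaction as drawn is `[Br-:4].Cc1ccc(C[S@@+:6](C)[CH3:3])cc1>>[Br:4][CH3:3].Cc1ccc(C[S:6]C)cc1`. As drawn, from left to right, this step is a bimolecular nucleophilic substitution at an onium salt by an anion. Partner A is `[Br-:4]`, which bears Br4, and partner B is `Cc1ccc(C[S+:6](C)[CH3:3])cc1`, which bears C3 and S6.

Reading the drawing is plain work. C3 is a methyl carbon bonded to the positively charged sulfur S6. That sulfur also carries a second methyl group and a benzylic carbon, and the six-membered ring beyond that carbon has a methyl group at the para position. Br4-C3 forms and C3-S6 breaks. The benzylic carbon stays bonded to S6, and so does the second methyl group. The products are bromomethane and a neutral sulfide, and the drawing shows neither the positive charge on sulfur nor the negative charge on bromide any more.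

The forecaster pictured bromide coming in at C3 from the side opposite S6. It pictured the methyl hydrogens passing through a flat arrangement at the saddle point. The forecaster reasoned that sulfur would take the departing electron pair comfortably. It judged bromide to be a reasonably good nucleophile toward this methyl carbon. The forecaster thought that the methyl group on the ring should have little influence on the transfer. It argued that the step would use up charge and not create it, and that a polar medium would take away much of the electrostatic pull between the ions. The forecaster concluded that the reaction should run smoothly. The forecaster assumed a favourable step, since a strong carbon-bromine bond would form and a cation would be neutralised. It expected an early saddle point, with the carbon-bromine distance still clearly longer than in a finished bond and the carbon-sulfur bond stretched only in part. It guessed a number for the barrier and a length for each of the two bonds.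

What does the top of the path look like? Along the path the bonds change in one stage. The structure at the top has a single imaginary frequency of 444i cm-1 and an angle Br4-C3-S6 of 178° at the transition state. Of the stretching of the two forming and breaking bonds in the imaginary mode, Br4-C3 makes up 46%, and of the stretching of the two forming and breaking bonds in the imaginary mode, C3-S6 makes up 54%.

Take the breaking bond to begin with. The optimised structures have C3-S6 at 1.81 Å at the reactant end of the path and C3-S6 at 2.44 Å at the transition state. The forecast of 2.30 Å for C3-S6 is 0.14 Å shorter than the calculated value and counts as a hit.

The other distance belongs to the new bond between bromine and the methyl carbon. The computed structures show Br4-C3 at 1.97 Å at the product end of the path and Br4-C3 at 2.45 Å at the transition state. On that distance, the forecast of 2.55 Å for Br4-C3 is 0.10 Å longer than the calculated value and counts as a hit.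

How much bonding is there at the top of the path? For that question and for the charges, by bond order is meant the Wiberg bond order in the IAO basis, by charge the IAO charge, at B3LYP-D3(BJ)/ma-def2-SVP (with p functions on hydrogen). The saddle point has Br4-C3 with a bond order of 0.50 at the transition state and C3-S6 with a bond order of 0.41. Br4-C3 stands at 50% of its change in bond order, and C3-S6 stands at 59% of its change in bond order. On average the two forming and breaking bonds stand at 54% of their change in bond order. Where on the path does the saddle point sit? The blind forecast that the transition state would be early does not hold: the saddle point is central.

Where does the charge go as the methyl group moves across? Bromine has a charge of -0.97 e on Br4 at the reactant end of the path and a charge of -0.60 e on Br4 at the transition state. Sulfur has a charge of 0.72 e on S6 at the reactant end of the path and a charge of 0.28 e on S6 at the transition state. The methyl carbon has a charge of -0.49 e on C3 at the reactant end of the path and a charge of -0.31 e on C3 at the transition state. Between the two partners, partner A has given up 0.40 e of charge at the transition state, and partner B has taken up 0.40 e of charge at the transition state.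

That leaves the energy, the thing a chemist wants to know before planning a reaction. For the energies, the level is ωB97M-V/def2-TZVP//B3LYP-D3(BJ)/ma-def2-SVP (with p functions on hydrogen) in a conductor-like polarizable continuum model of acetonitrile, the energies are given in free energy (harmonic, 1 M) and a barrier is counted from the complex of the two partners, unless something else is named; the geometries were optimised in that medium too. Next comes a reaction energy that comes to 8.0 kcal/mol in free energy (harmonic, 1 M) between the minima at the two ends of the path at ωB97M-V/def2-TZVP//B3LYP-D3(BJ)/ma-def2-SVP (with p functions on hydrogen) in a conductor-like polarizable continuum model of acetonitrile. At this level and between these minima, the forecaster's guess of a favourable step does not hold: the step is uphill.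

Three media were tried on the same geometries. Going from the gas phase to a conductor-like polarizable continuum model of dichloromethane at B3LYP-D3(BJ)/ma-def2-SVP (with p functions on hydrogen), both on the geometries optimised in a conductor-like polarizable continuum model of acetonitrile, in electronic energy, raises the barrier, counted from the complex of the two partners, by 21.7 kcal/mol. Going from the gas phase to a conductor-like polarizable continuum model of acetonitrile at B3LYP-D3(BJ)/ma-def2-SVP (with p functions on hydrogen), both on the geometries optimised in a conductor-like polarizable continuum model of acetonitrile, in electronic energy, raises the barrier, counted from the complex of the two partners, by 24.0 kcal/mol. Going from the gas phase to a conductor-like polarizable continuum model of water at B3LYP-D3(BJ)/ma-def2-SVP (with p functions on hydrogen), both on the geometries optimised in a conductor-like polarizable continuum model of acetonitrile, in electronic energy, raises the barrier, counted from the complex of the two partners, by 24.5 kcal/mol.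

Last comes the climb itself, at several levels. On the geometries optimised at B3LYP-D3(BJ)/ma-def2-SVP (with p functions on hydrogen), the saddle point's and those of the minima on both sides, the barrier in free energy (harmonic, 1 M) above the complex of the two partners in a conductor-like polarizable continuum model of acetonitrile comes to 23.1 kcal/mol at B3LYP-D3(BJ)/ma-def2-SVP (with p functions on hydrogen), 28.5 kcal/mol at M06-2X/def2-TZVP, 26.6 kcal/mol at PBE0-D3(BJ)/def2-TZVP, 30.4 kcal/mol at ωB97X-D/def2-TZVP and 29.3 kcal/mol at ωB97M-V/def2-TZVP. The blind forecast of 18.0 kcal/mol for the barrier in free energy (harmonic, 1 M) above the complex of the two partners at ωB97M-V/def2-TZVP//B3LYP-D3(BJ)/ma-def2-SVP (with p functions on hydrogen) in a conductor-like polarizable continuum model of acetonitrile lies 11.3 kcal/mol under the calculated value.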